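Which bonds have to be made and which broken in `O=[C:5]=[C:4](F)F.FC(F)[C:8]#[CH:9]>>O=[C:5]1[C:4](F)(F)[C:8](C(F)F)=[CH:9]1`? Two bonds form, C4-C8 and C5-C9. Nothing is severed outright, yet C4-C5 drops to a single bond and C9-C8 drops to a double bond. Read the labels with care. C4, with its two fluorines, bonds to C8, the alkyne carbon that carries the difluoromethyl group. C5, the carbon with the oxygen, bonds to C9, the carbon with the hydrogen. The atoms C4, C5, C9 and C8 then make up a ring of four in `O=C1C=C(C(F)F)C1(F)F`.

As drawn, from left to right, this step is a [2+2] cycloaddition of a ketene with an alkyne to a cyclobutenone.

The saddle point and the minima on both sides were optimised at B3LYP-D3(BJ)/def2-SVP, and every other level you meet here is a single point on those structures. How high is the barrier, then? And how far does the number differ from level to level, for this one saddle point?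

The setting, unless another is named: electronic energy, B3LYP-D3(BJ)/def2-SVP, the gas phase, with a barrier measured from the separated molecules.

You start at the geometry's own level, where the calculation finds a barrier of 6.4 kcal/mol above the separated molecules, in electronic energy at B3LYP-D3(BJ)/def2-SVP in the gas phase. Keep the basis set and change the functional, and you have a barrier of 4.9 kcal/mol above the separated molecules, in electronic energy at PBE0-D3(BJ)/def2-SVP//B3LYP-D3(BJ)/def2-SVP in the gas phase. Now take a third functional in two basis sets, beginning with a barrier of 8.2 kcal/mol above the separated molecules, in electronic energy at M06-2X/6-31G(d)//B3LYP-D3(BJ)/def2-SVP in the gas phase. Its second basis set brings a barrier of 11.1 kcal/mol above the separated molecules, in electronic energy at M06-2X/6-311+G(d,p)//B3LYP-D3(BJ)/def2-SVP in the gas phase. The final level to look at yields a barrier of 12.1 kcal/mol above the separated molecules, in electronic energy at ωB97M-V/def2-TZVP//B3LYP-D3(BJ)/def2-SVP in the gas phase.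

What about the reaction as a whole, from the two open molecules to the ring? Take the levels in the same order. You begin with a reaction energy of -73.6 kcal/mol between the separate, relaxed molecules of the two sides, in electronic energy at B3LYP-D3(BJ)/def2-SVP in the gas phase. Next on your way comes a reaction energy of -83.0 kcal/mol between the separate, relaxed molecules of the two sides, in electronic energy at PBE0-D3(BJ)/def2-SVP//B3LYP-D3(BJ)/def2-SVP in the gas phase. The third entry is a reaction energy of -76.6 kcal/mol between the separate, relaxed molecules of the two sides, in electronic energy at M06-2X/6-31G(d)//B3LYP-D3(BJ)/def2-SVP in the gas phase. After it stands a reaction energy of -71.3 kcal/mol between the separate, relaxed molecules of the two sides, in electronic energy at M06-2X/6-311+G(d,p)//B3LYP-D3(BJ)/def2-SVP in the gas phase. The final entry is a reaction energy of -73.0 kcal/mol between the separate, relaxed molecules of the two sides, in electronic energy at ωB97M-V/def2-TZVP//B3LYP-D3(BJ)/def2-SVP in the gas phase.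

Now go back to the barriers. How far does each one lie from the value at the geometry's own level? Begin again with the level that shares its basis set: from B3LYP-D3(BJ)/def2-SVP to PBE0-D3(BJ)/def2-SVP//B3LYP-D3(BJ)/def2-SVP the barrier, counted from the separated molecules, falls by 1.5 kcal/mol; both barriers are in electronic energy in the gas phase. Take the next pair of levels in turn. For the first of them, from B3LYP-D3(BJ)/def2-SVP to M06-2X/6-31G(d)//B3LYP-D3(BJ)/def2-SVP the barrier, counted from the separated molecules, rises by 1.8 kcal/mol; both barriers are in electronic energy in the gas phase. For the second, from B3LYP-D3(BJ)/def2-SVP to M06-2X/6-311+G(d,p)//B3LYP-D3(BJ)/def2-SVP the barrier, counted from the separated molecules, rises by 4.7 kcal/mol; both barriers are in electronic energy in the gas phase. And for the final level, from B3LYP-D3(BJ)/def2-SVP to ωB97M-V/def2-TZVP//B3LYP-D3(BJ)/def2-SVP the barrier, counted from the separated molecules, rises by 5.7 kcal/mol; both barriers are in electronic energy in the gas phase.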